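What does the barrier of this step come to in two kinds of calculation, and what do I allow for on a next step of its class? Let us start at the drawing, and at the groups that sit on the reacting atoms: `C[Si](C)(C)O[C:6](=[CH2:9])[CH2:4][S@@:2](C)=[O:5]>>C[Si](C)(C)O[C:6]([CH2:9][O:5][S:2]C)=[CH2:4]`. The step drawn here, read from left to right, is a [2,3]-sigmatropic rearrangement of an allylic sulfoxide or selenoxide (the Mislow-Evans type).

In the reactant, the sulfur S2 carries three groups: a methyl group, the oxygen O5 through a double bond as drawn, and the methylene carbon C4. S2 also carries a stereo mark, the one stereocentre of the molecule. C4 bears two hydrogens and links S2 to C6. C6 is the inner carbon of the alkene: it is bonded to C4, to C9 by a double bond, and to an oxygen that carries a trimethylsilyl group. C9 is the outer end of the alkene, a terminal methylene with two hydrogens. The silyl-bearing oxygen and the methyl group on S2 stand outside the bonds that change. Along the chain, O5 sits on S2, S2 on C4, C4 on C6 and C6 on C9, with O5 and C9 as its two ends.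

Five bonds change in this one step. C9-O5 forms, joining those two ends. C4-S2 breaks. C6-C4 rises to a double bond, and C9-C6 drops to a single bond, as does S2-O5.

New in the product is the oxygen bridge: O5 now stands singly bonded between C9 and S2, and the sulfur, left with O5 and its methyl group, bears no stereo mark. The alkene now lies between C6 and C4, with C4 as a terminal methylene.

The geometries come from B3LYP-D3(BJ)/def2-SVP; the barriers, electronic energies in the gas phase, count from the reactant at its lowest located minimum. +5.5 kcal/mol: by so much this step's barrier moves from B3LYP-D3(BJ)/def2-SVP, 18.6 kcal/mol, to B3LYP-D3(BJ)/def2-TZVP, 24.1 kcal/mol. The 99 steps of its class computed alike show +5.9 kcal/mol in the median for that change, eight of ten between +2.4 kcal/mol and +7.2 kcal/mol: this step lies inside that span. A next step of this class computed alike: its barrier at B3LYP-D3(BJ)/def2-SVP plus the class's median, give or take 3.5 kcal/mol, is what to expect at B3LYP-D3(BJ)/def2-TZVP: it held in eight of ten or more of these steps. On this step itself 18.6 kcal/mol with the median added gives 24.5 kcal/mol, 0.4 kcal/mol from the 24.1 kcal/mol at B3LYP-D3(BJ)/def2-TZVP: within that allowance; without the median added the miss is 5.5 kcal/mol; this step is itself among the 99 steps counted. With the geometries unchanged, a better level, ωB97M-V/def2-TZVP, gives this step a barrier of 31.9 kcal/mol.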